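`C[C@H:2]1[CH:8]=[C:9](c2cccc(Cl)c2)[CH2:1][C:5](=O)[O:3]1`

Notes for later, read straight off the drawing. A methyl group sits on C2, which is a stereocentre as drawn, a phenyl ring with a meta chlorine sits on C9, and C5 carries a carbonyl oxygen. The whole step: `C[C@H:2]1[CH:8]=[C:9](c2cccc(Cl)c2)[CH2:1][C:5](=O)[O:3]1>>C/[CH:2]=[CH:8]/[C:9](c1cccc(Cl)c1)=[CH2:1].O=[C:5]=[O:3]`. As drawn, from left to right, this step is a retro-hetero-Diels-Alder loss of carbon dioxide from a 3,6-dihydro-2-pyranone to a diene.

The reactant is a six-membered cyclic ester. O3 is its ring oxygen, bonded to the carbonyl carbon C5 on one side and to C2 on the other. C1 is a methylene group, bonded to C5 and to C9, and the one carbon-carbon double bond of the ring is C9-C8. Two molecules stand on the product side: the open-chain diene `C=C(/C=C/C)c1cccc(Cl)c1` and carbon dioxide `O=[C:5]=[O:3]`, which is made of C5, O3 and the carbonyl oxygen.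

C1-C5 breaks, which parts the methylene carbon from the carbonyl carbon. C2-O3 breaks, which opens the ring at the ester oxygen. Both of these are ring bonds, and the drawing has no new link between atoms that were apart. C1-C9 rises to a double bond, with C1 as the methylene end of the diene. C8-C2 rises to a double bond, the methyl group on C2 and C9 stand trans across it, and the stereocentre at C2 is gone. C9-C8 drops to a single bond, now the link between the two double bonds of the diene. O3-C5 rises to a double bond, giving C5 two carbon-oxygen double bonds.

Each reaction energy is the difference between the separate, relaxed molecules of the two sides: what the product side has, less what the reactant side has; a single level serves throughout, B3LYP-D3(BJ)/def2-SVP in the gas phase, for geometries and harmonic frequencies too; the class is one in which one molecule becomes two. The correction of this step is -3.8 kcal/mol: its reaction energy is 4.3 kcal/mol in electronic energy and 0.5 kcal/mol with zero-point energy. Every vibration keeps some energy even at absolute zero, its zero-point energy; two molecules made from one have fewer vibrations together than the one had. Class aside, over 8,144 computed steps in which one molecule becomes two, none larger than 24 non-hydrogen atoms, -3.8 kcal/mol is the median correction, and from -5.0 kcal/mol to -2.4 kcal/mol lie four in five; for a step whose class is not counted, that gives: electronic reaction energy less 3.8 kcal/mol, margin 1.4 kcal/mol. The 492 steps counted for this class have their median correction at -3.6 kcal/mol, and four in five of the corrections lie between -3.9 kcal/mol and -3.3 kcal/mol; this step lies inside that range. The reaction energy with zero-point energy of a further step of this class is estimated by its electronic reaction energy less 3.6 kcal/mol, the margin being 0.3 kcal/mol (how far that range reaches from its median); both margins are on the correction between the two kinds of energy, neither on the level's own error. For this step the coarser estimate, 0.5 kcal/mol, meets the computed value to the tenth. By the class's median, 4.3 kcal/mol less 3.6 kcal/mol, the estimate for this step is 0.7 kcal/mol: a gap of 0.2 kcal/mol to the computed 0.5 kcal/mol, inside the class's margin of 0.3 kcal/mol; of the two the rule by the count of molecules lands nearer.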